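`Brc1ccc([CH2:1][OH:4])cc1.[CH2:9]=[O:7]>>Brc1ccc([CH:1]=[O:4])cc1.[OH:7][CH3:9]`

`Brc1ccc([CH2:1][OH:4])cc1.CC(C)[CH:9]=[O:7]>>Brc1ccc([CH:1]=[O:4])cc1.CC(C)[CH2:9][OH:7]`

Each of the two reactions drawn here, read from left to right, is an uncatalysed transfer of two hydrogens from an alcohol to a carbonyl group.

The hydrogen member and the isopropyl member share one alcohol, para-bromobenzyl alcohol: a benzene ring that carries a bromine atom and, opposite it, the carbon C1. This carbon bears the hydroxyl oxygen O4 and two hydrogens, one of them named H1; the hydroxyl hydrogen is H4. Each carbonyl partner brings C9 and O7, joined by a double bond. The same four bonds are drawn as changing in each reaction: H1-C1 and O4-H4 break, while H1-C9 and H4-O7 form. C1-O4 rises to a double bond, and C9-O7 drops to a single bond.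

The one group that is changed stands on C9. In the hydrogen member it is a hydrogen atom, and the partner is formaldehyde; in the isopropyl member it is an isopropyl group, and the partner is isobutyraldehyde. C9 is itself a reacting atom, the carbonyl carbon that receives H1, and the changed group is bonded directly to it. The products are para-bromobenzaldehyde in both members and, from the partner, methanol in the hydrogen member and isobutyl alcohol in the isopropyl member.

Both media use one set of geometries, optimised in the gas phase; both members' barriers are counted from the separated molecules; the kind of energy and the level stay the same throughout: electronic energy, at B3LYP-D3(BJ)/def2-SVP; which barrier is the lower is said only for gaps over 1.0 kcal/mol. The barriers in the gas phase are 15.1 kcal/mol for the hydrogen member and 16.3 kcal/mol for the isopropyl member: the hydrogen member has the lower barrier, by 1.2 kcal/mol. In a conductor-like polarizable continuum model of acetonitrile one finds a barrier of 16.9 kcal/mol for the hydrogen member and of 18.7 kcal/mol for the isopropyl member; the hydrogen member's is the lower by 1.8 kcal/mol. Set against the gas phase, the conductor-like model of acetonitrile moves the hydrogen member's barrier by +1.8 kcal/mol and the isopropyl member's by +2.4 kcal/mol; taken as the isopropyl member's barrier less the hydrogen member's, the gap is +1.2 kcal/mol in the gas phase and +1.8 kcal/mol in the conductor-like model of acetonitrile, a move of 0.6 kcal/mol. Taking the counted pairs of the class together, 251 pairs of 227 reactions, the sizes of the moves have these medians: 2.4 kcal/mol for a barrier, 0.4 kcal/mol for a gap; for eight of ten gaps the move is 0.9 kcal/mol or less; the order that is called in the gas phase, in 135 pairs, stands in the conductor-like model of acetonitrile in 110, is turned round in none and is too close to call in 25; the count takes in this pair too. As for a further pair of this class, the gap in the gas phase stands for the gap in the conductor-like model of acetonitrile, give or take 0.9 kcal/mol in eight cases of ten; a single barrier is another matter: its median move, 2.4 kcal/mol, is at least twice the gap's, 0.4 kcal/mol; none of these numbers says how accurate the continuum model is. With 0.6 kcal/mol, the move of this pair's gap lies within the allowance of 0.9 kcal/mol; and the order stands: the lower barrier is the hydrogen member's in the gas phase and in the conductor-like model of acetonitrile.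

How often such an estimate holds was counted on some computed cases of the class; for further cases it may hold less often.

Outside that comparison, on the same geometries, the more reliable ωB97M-V/def2-TZVP gives gas-phase barriers of 24.4 kcal/mol for the hydrogen member and 25.4 kcal/mol for the isopropyl member.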